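Student: Where on the path does the ring closure of `N/C=N/C(N)=C(O)O` reach its top, and how high is it?

Start with what the drawing shows, `N[C:1](/[N:3]=[CH:6]/N)=[C:9](O)O>>N[C:1]1=[N:3][CH:6](N)[C:9]1(O)O`. The reacting atoms make a chain of four: C9, C1, N3 and C6. C9 is the end carbon of a double bond to C1 and carries two hydroxyl groups. C1 bears an amino group and is linked to N3. N3 is doubly bonded to C6, and C6 carries a hydrogen and a second amino group. In the product `N[C:1]1=[N:3][CH:6](N)[C:9]1(O)O` the two chain ends are joined, so a ring of four atoms results. C9-C6 forms. C9-C1 drops to a single bond, C1-N3 rises to a double bond, and C6-N3 drops to a single bond.

What would one expect from these structures alone? A forecaster reasoned that the two hydroxyl groups should make C9 the nucleophilic end (a mistake: these π donors enrich the far carbon, C1, and it is the amino group on C1 that enriches C9) and that C6 should be the electrophilic end. It reasoned that this polar character should help the closure. The forecaster thought that the shifts along the chain would accompany the one new bond smoothly, so no intermediate was expected. Against this help, the forecaster judged that the small ring would be costly and that the step should run uphill. From that it inferred that the transition state should be late, and that the barrier would stay large despite the polar help.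

Now walk along the path. A word on conventions comes at the start: barriers are counted from the minimum at the reactant end of the path; unless something else is named they are given in electronic energy, in the gas phase, at B3LYP-D3(BJ)/def2-SVP. Also, the bond orders are of Wiberg's kind, in the IAO basis and the charges are IAO charges.

Keep your eye on the distance between the two chain ends. On the way up, 26% into the stretch of the path in which the bonds change, the electronic energy at B3LYP-D3(BJ)/def2-SVP in the gas phase stands at 36.1 kcal/mol above the minimum at the reactant end of the path; C9-C6 is 2.32 Å long (bond order 0.23).

Next, ask for the top itself. The calculation gives a 38.7 kcal/mol barrier in electronic energy above the minimum at the reactant end of the path at B3LYP-D3(BJ)/def2-SVP in the gas phase. Beside it stands a 35.4 kcal/mol barrier in electronic energy above the minimum at the reactant end of the path at ωB97M-V/def2-TZVP//B3LYP-D3(BJ)/def2-SVP in the gas phase. On the height: the blind forecast of 35.0 kcal/mol for the barrier in electronic energy above the minimum at the reactant end of the path at B3LYP-D3(BJ)/def2-SVP in the gas phase came out 3.7 kcal/mol too low.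

Where is that top located among the bond changes? According to the calculation, the transition state lies at 41% of the stretch of the path in which the bonds change. For the new bond itself, C9-C6 reaches half of its change at 46% of that stretch. On the position: the blind forecast that the transition state would be late does not hold: judged by how far the bond changes have come, the transition state is central.

Now look beyond the top at the same pair of atoms, on the product side. There, 75% into the stretch of the path in which the bonds change, the electronic energy at B3LYP-D3(BJ)/def2-SVP in the gas phase stands at 29.1 kcal/mol above the minimum at the reactant end of the path; C9-C6 is 1.78 Å long (bond order 0.75).

One question remains: does the path pause anywhere between its two ends? On the shape of the path: the blind forecast that the path would run in one stage holds: the path has a single stage.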